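The bonds that have to break in `c1ccc([C:5]2=[CH:3][C@@H:7]3O[C@H:9]2[CH:4]=[CH:2]3)nc1>>[CH:2]#[CH:4].c1ccc(-[c:5]2[cH:9]o[cH:7][cH:3]2)nc1` are C9-C4 and C7-C2; every other change is a change of order between atoms already joined. As drawn, from left to right, this step is a retro-Diels-Alder loss of an alkyne from a 7-oxanorbornadiene to a furan. The reactant `[CH:2]1=[CH:4][C@@H:9]2O[C@H:7]1[CH:3]=[C:5]2c1ccccn1` is a bicycle with two bridgehead carbons, C7 and C9, each bearing one hydrogen. Three bridges link them: the oxygen atom, a two-carbon bridge of C3 and C5 with the drawn double bond C5-C3, and a two-carbon bridge of C2 and C4 with the drawn double bond C2-C4. C7 is bonded to the oxygen, to C3 and to C2; C9 is bonded to the oxygen, to C5 and to C4. C2, C3 and C4 each bear one hydrogen. C5 bears no hydrogen: its substituent is a pyridine ring, joined through the ring carbon next to the pyridine nitrogen. This is the one substituent in the molecule, and it belongs to the bridge that keeps its bonds to both bridgeheads. The two bonds that break both link a bridgehead to the bridge of C2 and C4, which carries hydrogen alone. That bridge leaves as the alkyne `[CH:2]#[CH:4]`: C2-C4 rises to a triple bond, and C2 and C4 each bear one hydrogen. The five-membered ring of C7, the oxygen, C9, C5 and C3 is left as the furan `c1ccc(-[c:5]2[cH:3][cH:7]o[cH:9]2)nc1`: C9-C5 and C3-C7 each rise to a double bond, C5-C3 drops to a single bond, and the pyridine ring stands on C5. The geometries come from B3LYP-D3(BJ)/def2-SVP; the barriers, electronic energies in the gas phase, count from the reactant at its lowest located minimum. +3.6 kcal/mol: by so much this step's barrier moves from M06-2X/def2-TZVP, 37.9 kcal/mol, to ωB97M-V/def2-TZVP, 41.5 kcal/mol. That move has a median of +3.8 kcal/mol in its class (153 steps computed alike) and runs from +3.4 kcal/mol to +4.3 kcal/mol in eight of ten: this step lies inside that span. The barrier at M06-2X/def2-TZVP with the class's median added came within 0.5 kcal/mol of the barrier at ωB97M-V/def2-TZVP in eight of ten or more of these steps: allow for as much on a next step of the class. For this step too the sum came within the allowance: 41.7 kcal/mol, 0.2 kcal/mol from its barrier at ωB97M-V/def2-TZVP.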